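`C[N:3]=[N+:9]=[N-:4].Clc1ccc(C[C:8]#[CH:6])cc1`

Five atoms make up the ring to watch: N3, N9 and N4 of the azide, C6 and C8 of the alkyne. Take nothing about them on trust; look at the drawing. The step as drawn is `C[N:3]=[N+:9]=[N-:4].Clc1ccc(C[C:8]#[CH:6])cc1>>C[n:3]1[n:9][n:4][cH:6][c:8]1Cc1ccc(Cl)cc1`. The step drawn here, read from left to right, is a 1,3-dipolar cycloaddition of an azide to an alkyne.

Read it atom by atom. The azide holds three nitrogens in a row, joined as N3-N9 and N9-N4. N3 carries the methyl group, N9 stands in the middle with a formal positive charge, and N4 is the open end with a formal negative charge. The alkyne offers C8-C6 as its triple bond. C6 is the terminal carbon and carries the hydrogen; C8 carries the methylene group that leads to the benzene ring, where the chlorine stands para to that methylene group.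

Two bonds form, N3-C8 and N4-C6. N9 takes no new bond to carbon, while C6 and C8 take one each. The drawn product has a ring of five atoms, N3, N9, N4, C6 and C8, in which N3 and C8 are neighbours. The methyl group, the methylene group and the chlorinated benzene ring all stay outside that ring.

Terms need fixing: what follows is electronic energy at B3LYP-D3(BJ)/def2-SVP in the gas phase wherever nothing else is named, with each barrier counted from the complex of the two partners. The charges are IAO charges and the bond orders are of Wiberg's kind, in the IAO basis.

How far apart do N3 and C8 stand, and N4 and C6? The point at 1% of the stretch of the path in which the bonds change has an electronic energy at B3LYP-D3(BJ)/def2-SVP in the gas phase of 11.9 kcal/mol above the complex of the two partners, with 2.49 Å for N3-C8 (bond order 0.07), 2.48 Å for N4-C6 (0.07).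

The bonds to keep in view are still N3-C8 and N4-C6. Where on the stretch does the transition state lie? 31% of the stretch of the path in which the bonds change lies before the transition state.

How high does it stand? The climb comes out as a barrier of 19.3 kcal/mol at B3LYP-D3(BJ)/def2-SVP in the gas phase, in electronic energy, above the complex of the two partners. Beside it stands a barrier of 24.0 kcal/mol at ωB97M-V/def2-TZVP//B3LYP-D3(BJ)/def2-SVP in the gas phase, in electronic energy, above the complex of the two partners.

Is that transition state early or late, judged by the two forming bonds? At the transition state the two forming bonds stand, on average, at 22% of their change in bond order; under 40% counts as early and over 60% as late, so it is early; the per cent of the stretch measures something else, the place on the way. The path has a single stage.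

And what do N3-C8 and N4-C6 measure where the stretch closes? The point at 100% of the stretch of the path in which the bonds change has an electronic energy at B3LYP-D3(BJ)/def2-SVP in the gas phase of 58.4 kcal/mol below the complex of the two partners, with 1.46 Å for N3-C8 (bond order 1.17), 1.38 Å for N4-C6 (1.30).

At 100% of that stretch the path is not yet at its end: the energy there lies 11.0 kcal/mol above the minimum at the product end of the path. The calculation gives a -69.4 kcal/mol reaction energy at B3LYP-D3(BJ)/def2-SVP in the gas phase, in electronic energy, between the minima at the two ends of the path.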